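What comes apart when this ring opens, and how do the two sides of the step compare?

Start with the groups around the reacting atoms, as the drawing has them: `CC[n:4]1[n:5][c:6](CC(C)C)[o:2][c:7]1=O>>CC[N-:4][N+:5]#[C:6]CC(C)C.O=[C:7]=[O:2]`. The step drawn here, read from left to right, is a loss of carbon dioxide from a 1,3,4-oxadiazol-2(3H)-one to a nitrile imine.

The reactant, `CC[n:4]1[n:5][c:6](CC(C)C)[o:2][c:7]1=O`, is a single five-membered ring of two nitrogens, two carbons and one oxygen. An ethyl group sits on N4, an isobutyl group sits on C6, and C7 carries a carbonyl oxygen outside the ring. O2 stands in the ring between C6 and C7. The product side holds two molecules. One is the nitrile imine `CC[N-:4][N+:5]#[C:6]CC(C)C`, an open chain running from N4 through N5 to C6. The other is carbon dioxide, `O=[C:7]=[O:2]`, built from C7, its carbonyl oxygen and O2. Two ring bonds break, C6-O2 and N4-C7, and no new bond joins atoms that were apart. C7-O2, drawn single in the ring, rises to a double bond. C6-N5, drawn double in the ring, rises to a triple bond. The nitrile imine carries a formal negative charge on N4 and a formal positive charge on N5, and the reactant as drawn has no formal charges.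

The two reaction energies told here are taken between the separate, relaxed molecules of the two sides, as the product side's energy less the reactant side's; a single level serves throughout, B3LYP-D3(BJ)/def2-SVP in the gas phase, for geometries and harmonic frequencies too; the class is one in which one molecule becomes two; 298.15 K, every species an ideal gas at 1 atm. In electronic energy the reaction energy is 50.2 kcal/mol, in free energy 34.7 kcal/mol: this step's correction comes to -15.5 kcal/mol. -12.8 kcal/mol is the entropy term by itself: splitting one molecule into two trades vibration for translation and rotation; zero-point energy and thermal enthalpy make up the other -2.7 kcal/mol of the correction. Over 8,144 computed steps of every class in which one molecule becomes two (up to 24 non-hydrogen atoms), around a median of -15.1 kcal/mol, four in five of the corrections lie from -17.1 kcal/mol to -13.3 kcal/mol; without a class to go by, the estimate is the electronic reaction energy less 15.1 kcal/mol, give or take 2.0 kcal/mol. The margin is too narrow for some kinds of splitting, though, which take off about 18 kcal/mol. The 111 steps counted for this class have their median correction at -16.4 kcal/mol, and four in five of the corrections lie between -16.9 kcal/mol and -15.7 kcal/mol; this step lies over that range. With the class known, take 16.4 kcal/mol off a further step's electronic reaction energy to get the one in free energy, with a margin of 0.7 kcal/mol, as far as that range reaches from the median; what the margin covers is the correction's spread, not the error of a reaction energy. For this step the coarser estimate is 35.1 kcal/mol, the computed value 34.7 kcal/mol: 0.4 kcal/mol away, inside the coarser rule's margin of 2.0 kcal/mol. Worked with the class's median, 50.2 kcal/mol less 16.4 kcal/mol comes to 33.8 kcal/mol, 0.9 kcal/mol from the computed 34.7 kcal/mol, outside the class's margin of 0.7 kcal/mol; the nearer estimate is the coarser one.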